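`C/[N:3]=[C:5](\C)[O:7][c:6]1cccc(-c2ccoc2)c1`

Methyl groups sit on N3 and on C5 in the reaction as drawn, `C/[N:3]=[C:5](\C)[O:7][c:6]1cccc(-c2ccoc2)c1>>C[N:3]([C:5](C)=[O:7])[c:6]1cccc(-c2ccoc2)c1`. As drawn, from left to right, this step is a Chapman rearrangement.

The molecule on the left, `C/[N:3]=[C:5](\C)[O:7][c:6]1cccc(-c2ccoc2)c1`, is an imidate. N3 carries one methyl group and a double bond to C5. C5 carries the second methyl group and a single bond to O7, and O7 is the link to C6, a carbon of a benzene ring. The chain C6, O7, C5, N3 therefore joins the ring carbon to the nitrogen. C6 has two ring neighbours, and each of them bears a hydrogen. The benzene ring has one further substituent, a furan ring, which stands meta to C6. That furan is a five-membered ring with one oxygen, and it is attached through a carbon that is one atom removed from its oxygen. The atoms of the furan are absent from the list of atoms whose bonds change.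

One molecule stands on each side of the arrow, and both sides hold the same atoms. The benzene ring, the furan ring and both methyl groups are drawn the same on the two sides. The changes lie in the chain. C6-N3 forms as a new bond. C6-O7 breaks. O7-C5 rises to a double bond. C5-N3 drops to a single bond. The product, `C[C:5](=[O:7])[N:3](C)[c:6]1cccc(-c2ccoc2)c1`, is a tertiary amide: N3 now bears its methyl group, C5 and the ring carbon C6, while O7 bears C5 alone, as the oxygen of a carbonyl group.

B3LYP-D3(BJ)/def2-SVP, gas phase, for energies, geometries and harmonic frequencies alike; in this class one molecule passes through the saddle point, and both barriers count from the reactant at its lowest located minimum. Vibrations keep half a quantum each even at absolute zero: the zero-point energy; its change on the way to the saddle point goes into the barrier. A correction of -1.7 kcal/mol leads from 40.7 kcal/mol in electronic energy to 39.0 kcal/mol with zero-point energy. Over 127 counted reactions of the class: a median of -1.7 kcal/mol, -1.9 kcal/mol to -1.4 kcal/mol for four in five. A margin of 0.3 kcal/mol around the electronic barrier less 1.7 kcal/mol took in at least four in five of these reactions: keep it for a further reaction. Here: 39.0 kcal/mol with the median correction, 39.0 kcal/mol by the calculation: 0.0 kcal/mol apart, inside the margin.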